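Start with what the drawing puts on the reacting atoms, and read the whole step from there: `C[C:4]#[N+:8][CH2-:2].C/[CH:1]=[CH:6]\C(F)(F)F>>C[C:4]1=[N:8][CH2:2][C@H:6](C(F)(F)F)[C@@H:1]1C`. As drawn, from left to right, this step is a 1,3-dipolar cycloaddition of a nitrile ylide to an alkene.

Take the left side. In the ylide, C4 carries a methyl group and is triply bonded to N8, which bears the formal positive charge; N8 also holds C2, a methylene end with the formal negative charge. And the alkene? Its double bond joins C1 to C6; C1 carries a methyl group and one hydrogen, C6 a trifluoromethyl group and one hydrogen, and the two groups stand cis as drawn.

What is on the right side? One molecule, with a five-membered ring that holds one nitrogen. Which bonds are new? C4-C1 forms, joining the methyl-bearing end of the ylide to the methyl-bearing alkene carbon, and C2-C6 forms, joining the methylene end to the carbon with the trifluoromethyl group. C1-C6 drops to a single bond. What becomes of the triple bond of the ylide? In the product it is drawn as a double bond, and both formal charges are gone. C1 and C6 are stereocentres in the product, with their configurations drawn.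

A reaction energy is the difference between the separate, relaxed molecules of the two sides; both levels are run on one set of geometries, from B3LYP-D3(BJ)/def2-SVP; all energies are electronic energies in the gas phase.

From B3LYP-D3(BJ)/def2-SVP to ωB97M-V/def2-TZVP this step's reaction energy goes from -74.1 kcal/mol to -80.0 kcal/mol: the reaction energy shifts by -5.9 kcal/mol.

Among the 262 steps counted for this class, the shift has its median at -6.6 kcal/mol; -7.9 kcal/mol to -5.8 kcal/mol holds eight of ten; this step, one of those counted, lies inside that span.

As to a further step of the class, the reaction energy at ωB97M-V/def2-TZVP is estimated as the one at B3LYP-D3(BJ)/def2-SVP less 6.6 kcal/mol, give or take 1.3 kcal/mol (how far that span reaches from its median); the margin tells how well the one level can stand in for the other in this class, not how accurate either is.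

Worked on this step, -74.1 kcal/mol less 6.6 kcal/mol makes -80.7 kcal/mol; the value computed at ωB97M-V/def2-TZVP is -80.0 kcal/mol, a gap of 0.7 kcal/mol, inside the margin.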